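Start with the groups on the reacting atoms, as you see them drawn: `C/[CH:3]=[CH:4]/[CH:9]=[CH2:8].O=C1C=C(Br)C(=O)[CH:5]=[CH:6]1>>C[C@@H:3]1[CH:4]=[CH:9][CH2:8][C@@H:5]2C(=O)C(Br)=CC(=O)[C@H:6]12`. In the open chain, C3 carries a methyl group, and C8 is a bare methylene end. In the six-membered ring of the other molecule, C5 and C6 share a double bond, and each of them is bonded to a carbonyl carbon. The bromine stands on the ring carbon next to the carbonyl carbon attached to C5, so it sits on neither reacting atom.

What has to change? Two bonds form, C8-C5 and C3-C6. C8-C9, C4-C3 and C5-C6 each drop to a single bond, and C9-C4 rises to a double bond. The step drawn here, read from left to right, is a Diels-Alder reaction.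

At the saddle point the reacting atoms form a ring of six atoms, and the transition state is endo. That saddle point and the minima on both sides were optimised at B3LYP-D3(BJ)/def2-SVP; every other level you meet today is a single point on those geometries. So what barrier does the geometry's own level give, and how far does the number differ from level to level?

The level is B3LYP-D3(BJ)/def2-SVP in the gas phase and the energies are given in electronic energy, unless something else is named; a barrier is counted from the separated molecules. How high is the barrier, then? The calculation gives a 3.7 kcal/mol barrier in electronic energy above the separated molecules at B3LYP-D3(BJ)/def2-SVP in the gas phase, and for the step from left to right you get a -40.3 kcal/mol reaction energy in electronic energy between the separate, relaxed molecules of the two sides at B3LYP-D3(BJ)/def2-SVP in the gas phase.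

Now keep the functional of the geometry and change the basis set. A second basis set gives a 3.2 kcal/mol barrier in electronic energy above the separated molecules at B3LYP-D3(BJ)/6-31G(d)//B3LYP-D3(BJ)/def2-SVP in the gas phase, with a -39.4 kcal/mol reaction energy in electronic energy between the separate, relaxed molecules of the two sides at B3LYP-D3(BJ)/6-31G(d)//B3LYP-D3(BJ)/def2-SVP in the gas phase. From B3LYP-D3(BJ)/def2-SVP to B3LYP-D3(BJ)/6-31G(d)//B3LYP-D3(BJ)/def2-SVP the barrier, counted from the separated molecules, moves by 0.5 kcal/mol, which counts as about the same; both barriers are in electronic energy in the gas phase. And a third basis set? There you find an 8.0 kcal/mol barrier in electronic energy above the separated molecules at B3LYP-D3(BJ)/def2-TZVP//B3LYP-D3(BJ)/def2-SVP in the gas phase, with a -32.1 kcal/mol reaction energy in electronic energy between the separate, relaxed molecules of the two sides at B3LYP-D3(BJ)/def2-TZVP//B3LYP-D3(BJ)/def2-SVP in the gas phase. From B3LYP-D3(BJ)/def2-SVP to B3LYP-D3(BJ)/def2-TZVP//B3LYP-D3(BJ)/def2-SVP the barrier, counted from the separated molecules, rises by 4.3 kcal/mol; both barriers are in electronic energy in the gas phase.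

Next comes a second functional, taken with two basis sets. The single point on the first of them yields a 6.4 kcal/mol barrier in electronic energy above the separated molecules at M06-2X/6-31G(d)//B3LYP-D3(BJ)/def2-SVP in the gas phase, with a -46.1 kcal/mol reaction energy in electronic energy between the separate, relaxed molecules of the two sides at M06-2X/6-31G(d)//B3LYP-D3(BJ)/def2-SVP in the gas phase. From B3LYP-D3(BJ)/def2-SVP to M06-2X/6-31G(d)//B3LYP-D3(BJ)/def2-SVP the barrier, counted from the separated molecules, rises by 2.7 kcal/mol; both barriers are in electronic energy in the gas phase. What about the other basis set? You get a 10.2 kcal/mol barrier in electronic energy above the separated molecules at M06-2X/def2-TZVP//B3LYP-D3(BJ)/def2-SVP in the gas phase, with a -39.8 kcal/mol reaction energy in electronic energy between the separate, relaxed molecules of the two sides at M06-2X/def2-TZVP//B3LYP-D3(BJ)/def2-SVP in the gas phase. From B3LYP-D3(BJ)/def2-SVP to M06-2X/def2-TZVP//B3LYP-D3(BJ)/def2-SVP the barrier, counted from the separated molecules, rises by 6.5 kcal/mol; both barriers are in electronic energy in the gas phase.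

One level remains, a third functional. Its single point comes out as a 4.4 kcal/mol barrier in electronic energy above the separated molecules at PBE0-D3(BJ)/def2-TZVP//B3LYP-D3(BJ)/def2-SVP in the gas phase, with a -43.6 kcal/mol reaction energy in electronic energy between the separate, relaxed molecules of the two sides at PBE0-D3(BJ)/def2-TZVP//B3LYP-D3(BJ)/def2-SVP in the gas phase. From B3LYP-D3(BJ)/def2-SVP to PBE0-D3(BJ)/def2-TZVP//B3LYP-D3(BJ)/def2-SVP the barrier, counted from the separated molecules, moves by 0.7 kcal/mol, which counts as about the same; both barriers are in electronic energy in the gas phase.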